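`COC(=O)[N-:1][N+:2](C)=[CH2:9].CC(C)[C:6]#[CH:7]>>COC(=O)[N:1]1[N:2](C)[CH2:9][C:6](C(C)C)=[CH:7]1`

`COC(=O)[N-:1][N+:2](C)=[CH2:9].COB(OC)[C:6]#[CH:7]>>COB(OC)[C:6]1=[CH:7][N:1](C(=O)OC)[N:2](C)[CH2:9]1`

One class holds both reactions shown: taken from left to right as drawn, either one is a 1,3-dipolar cycloaddition of an azomethine imine to an alkyne.

In the isopropyl member and in the dimethoxyboryl member alike, the left-hand side holds the same azomethine imine: N1 carries the formal negative charge and a methoxycarbonyl group, N2 carries the formal positive charge and a methyl group, and C9 is the methylene end, joined to N2 by a double bond. Beside it stands a terminal alkyne, with C7 as its unsubstituted end and C6 as its substituted end. Each right-hand side is one molecule with a five-membered ring. That ring runs through N1, N2, C9, C6 and C7.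

The right-hand side has two bonds that the left-hand side has not: C9-C6 forms, and N1-C7 forms. Of the bonds present on the left-hand side, C9-N2 drops to a single bond and C6-C7 drops from a triple bond to a double bond. No connection between two atoms is lost. The formal charges on N1 and N2 are gone.

The one group that is changed is the substituent on C6: an isopropyl group in the isopropyl member, bonded through carbon, and a dimethoxyboryl group in the dimethoxyboryl member, bonded through boron. On the left-hand side it stands on an alkyne carbon, on the right-hand side on a ring carbon of the double bond. Either way it stands directly on an atom whose bonds change. C7 is the neighbour of C6 on both sides, C9 on the right-hand side alone.

Both reaction energies are defined alike: the difference between the separate, relaxed molecules of the two sides, with the left-hand side subtracted; the four numbers rest on the structures optimised at B3LYP-D3(BJ)/def2-SVP, on which the harmonic frequencies are computed at the same level; neither the level nor the medium changes: each number is a reaction energy at B3LYP-D3(BJ)/def2-SVP in the gas phase; lower means further towards the negative; at 1.0 kcal/mol or less apart, two reaction energies are too close to call; the zero-point-corrected energy of a molecule is its electronic energy together with what its harmonic vibrations hold at absolute zero.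

In electronic energy, -67.9 kcal/mol is computed as the reaction energy of the isopropyl member, -62.9 kcal/mol as that of the dimethoxyboryl member; the two differ by 5.0 kcal/mol, with the isopropyl member the lower.

The reaction energies in the zero-point-corrected energy are -63.5 kcal/mol (the isopropyl member) and -58.5 kcal/mol (the dimethoxyboryl member); the difference comes to 5.0 kcal/mol, and the lower value belongs to the isopropyl member.

The dimethoxyboryl member's reaction energy less the isopropyl member's equals the energy of an exchange on paper, in which the dimethoxyboryl member's reaction runs forwards and the isopropyl member's backwards.

From electronic energy to the zero-point-corrected energy, +4.4 kcal/mol is the shift of the isopropyl member's reaction energy and +4.4 kcal/mol that of the dimethoxyboryl member's; the difference is +5.0 kcal/mol both times: unchanged to the tenth.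

The count for this class covers 263 pairs built from 257 reactions: signs aside, the median is 4.4 kcal/mol for a reaction energy's shift and 0.1 kcal/mol for a difference's change, and 0.3 kcal/mol bounds the change in eight pairs out of ten; for the 197 pairs that can be ranked in electronic energy, the ranking in the zero-point-corrected energy is the same in 194, reversed in none and too close to call in 3; the pairs counted for the class include this pair.

Looking ahead to the next pair of this class, estimate the difference in the zero-point-corrected energy by the one in electronic energy; eight times out of ten the two lie within 0.3 kcal/mol; the ranking is kept in 194 of 197 ranked pairs; a difference changes by 0.1 kcal/mol in the median, a reaction energy on its own shifts by 4.4 kcal/mol: at least twice as much; what is measured is the change of the kind of energy, not the error of the harmonic treatment.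

The rule holds exactly here: the difference is the same to the tenth at both settings; in electronic energy as in the zero-point-corrected energy, the lower reaction energy belongs to the isopropyl member.

How often such an estimate holds was counted on some computed cases of the class; for further cases it may hold less often.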